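`N#CC[N:7]=[N+:3]=[N-:2].C[C:1]#[C:6]C#N`

Every member starts from the same azide, `N#CC[N:7]=[N+:3]=[N-:2]`. Its N7 carries the cyanomethyl group, N3 stands in the middle of the chain, and N2 is the open end. The alkyne partner carries a methyl group on C1 in all five members, and the group on C6 is what varies. For the cyano member the whole step reads `N#CC[N:7]=[N+:3]=[N-:2].C[C:1]#[C:6]C#N>>C[c:1]1[n:7](CC#N)[n:3][n:2][c:6]1C#N`.

Which bonds are made? Two new bonds form in each member, N7-C1 and N2-C6. The product holds a ring of five atoms, drawn with N7, N3, N2, C6 and C1. In that ring the cyanomethyl group on N7 stands next to the methyl group on C1, and the varied group on C6 stands next to N2.

What differs between the partners? They fall into three kinds by what is bonded to C6. In `C[C:1]#[C:6]C#N` C6 bears the carbon of the cyano group, which is triple-bonded to nitrogen. In `C[C:1]#[C:6]OC` an oxygen stands directly on C6. In `C[C:1]#[C:6]CO`, `C[C:1]#[C:6]CC` and `C[C:1]#[C:6]COC` a methylene carbon stands on C6, and it carries a hydroxyl group, a methyl group or a methoxy group in turn.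

How should the barriers rank from these drawings alone? The forecaster reasoned that a cyano group conjugated with the triple bond would pull down the empty orbital of the alkyne and would give the lowest barrier. The forecaster argued that the hydroxymethyl member would come next because its hydroxyl could turn its hydrogen toward the azide as the ring closes. The forecaster judged that the methoxy member would come third because its oxygen would help one sense of orbital overlap yet would put electron density where N2 must bond, though this last premise is mistaken, since an oxygen on C6 pushes π density onto the far carbon, C1. The methoxymethyl member should come fourth with a weak pull through one carbon and no hydrogen to offer the azide. The ethyl member should have the highest barrier of the five because its alkyl group would do nothing to polarize the alkyne.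

How high are the barriers? Unless something else is named, an energy here is an electronic energy at ωB97M-V/def2-TZVP on geometries from B3LYP-D3(BJ)/def2-SVP in the gas phase, and a barrier is counted from the complex of the two partners. Concerning the five members, the blind forecast that the barriers would rise in the order the cyano member, the hydroxymethyl member, the methoxy member, the methoxymethyl member and the ethyl member does not hold: in rising order of the barrier in electronic energy above the complex of the two partners at ωB97M-V/def2-TZVP//B3LYP-D3(BJ)/def2-SVP in the gas phase: the methoxymethyl member, 22.5 kcal/mol, and the hydroxymethyl member, 22.9 kcal/mol, and the ethyl member, 23.3 kcal/mol, about the same; the cyano member, 26.2 kcal/mol; the methoxy member, 28.6 kcal/mol. The calculation finds a range of 6.1 kcal/mol between the lowest and the highest value of the barrier in electronic energy above the complex of the two partners at ωB97M-V/def2-TZVP//B3LYP-D3(BJ)/def2-SVP in the gas phase in the series.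

Now the two ends of the path. The calculation has a reaction energy for the cyano member of -66.2 kcal/mol in electronic energy between the minima at the two ends of the path at ωB97M-V/def2-TZVP//B3LYP-D3(BJ)/def2-SVP in the gas phase. Beside it stands a reaction energy for the hydroxymethyl member of -70.5 kcal/mol in electronic energy between the minima at the two ends of the path at ωB97M-V/def2-TZVP//B3LYP-D3(BJ)/def2-SVP in the gas phase. Then comes a reaction energy for the ethyl member of -69.9 kcal/mol in electronic energy between the minima at the two ends of the path at ωB97M-V/def2-TZVP//B3LYP-D3(BJ)/def2-SVP in the gas phase. The oxygen-bearing methylene with its methyl cap shows a reaction energy for the methoxymethyl member of -71.3 kcal/mol in electronic energy between the minima at the two ends of the path at ωB97M-V/def2-TZVP//B3LYP-D3(BJ)/def2-SVP in the gas phase. The oxygen on C6 comes with a reaction energy for the methoxy member of -76.4 kcal/mol in electronic energy between the minima at the two ends of the path at ωB97M-V/def2-TZVP//B3LYP-D3(BJ)/def2-SVP in the gas phase.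

Does the reaction energy go along with the barrier here?

Among the five members, in four of the seven pairs that differ in both, the lower barrier in electronic energy above the complex of the two partners at ωB97M-V/def2-TZVP//B3LYP-D3(BJ)/def2-SVP in the gas phase goes with the higher reaction energy between the minima at the two ends of the path, in the other three with the lower: the two do not go one way together.

The next question concerns the new bonds at the transition state, and bond orders are Wiberg bond orders in the IAO basis, at B3LYP-D3(BJ)/def2-SVP. The transition state is early in all five members. How evenly do the two bonds change? In rising order of the synchronicity at the transition state: the hydroxymethyl member, 0.89, and the cyano member, 0.90, and the ethyl member, 0.90, and the methoxymethyl member, 0.90, about the same; the methoxy member, 0.98.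

Two members deserve a closer look. N7-C1 has made 24% of its change in bond order at the transition state of the cyano member, and N2-C6 has made 20% of its change in bond order. N7-C1 and N2-C6 are about equally far along at the transition state of the cyano member. For the partner with oxygen on C6, N7-C1 has made 19% of its change in bond order at the transition state of the methoxy member, and N2-C6 has made 20% of its change in bond order. On average the two forming bonds stand at 19% of their change in bond order.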